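`C[CH:2]=[C:6]=O.C1COC([CH:3]=[O:7])O1>>C[C@H:2]1[C:6](=O)[O:7][C@@H:3]1C1OCCO1`

`O=[C:6]=[CH:2]F.C1COC([CH:3]=[O:7])O1>>O=[C:6]1[C@@H:2](F)[C@H:3](C2OCCO2)[O:7]1`

Read from left to right, both reactions drawn here are of one class: each is a [2+2] cycloaddition of a ketene with a carbonyl compound to a beta-lactone.

The two structures differ at one place: the group on C2 is a methyl group in the methyl member and a fluoro group in the fluoro member. In each member, C2 is the end carbon of a ketene and also bears one hydrogen atom. It is doubly bonded to C6, which carries a doubly bonded oxygen atom. The partner is the same aldehyde in both reactions, and its formyl group is attached to a five-membered dioxolane ring. The carbonyl carbon of this aldehyde is C3 and its carbonyl oxygen is O7. The bonds change in the same way for both members. Two bonds form: C2-C3 forms between the end carbon of the ketene and the aldehyde carbon, and C6-O7 forms between the central ketene carbon and the aldehyde oxygen. C2-C6 drops to a single bond, and C3-O7 drops to a single bond. The varied group stands directly on C2, an atom that gains a bond. The dioxolane ring stands on C3 and keeps all its own bonds as drawn. Each product is a beta-lactone, built on a four-membered ring. The atoms of that ring are C2, C3, O7 and C6. C6 is the lactone carbonyl carbon, and C2 and C3 are drawn as defined stereocentres.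

Electronic energy and the level B3LYP-D3(BJ)/def2-SVP hold for every barrier here; which barrier is the lower is said only for gaps over 1.0 kcal/mol; no structure is optimised anew in the solvent model: the geometries are the gas-phase ones; both members' barriers are counted from the separated molecules.

For the methyl member the barrier in the gas phase is 14.8 kcal/mol, for the fluoro member it is 5.8 kcal/mol; the gap is 9.0 kcal/mol, and the lower barrier is the fluoro member's.

The methyl member's barrier stands at 16.6 kcal/mol and the fluoro member's at 7.5 kcal/mol in a conductor-like polarizable continuum model of acetonitrile; the fluoro member's is the lower by 9.1 kcal/mol.

The barriers move by +1.8 kcal/mol for the methyl member and by +1.7 kcal/mol for the fluoro member between the gas phase and the conductor-like model of acetonitrile; the gap between the two, counted as the fluoro member's barrier less the methyl member's, changes from -9.0 kcal/mol to -9.1 kcal/mol, by 0.1 kcal/mol.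

Across 455 counted pairs of 355 reactions in this class, a barrier's move has a median size of 0.9 kcal/mol, a gap's move one of 0.7 kcal/mol, and eight of ten gaps move by no more than 1.5 kcal/mol; 332 of the pairs have a gap that is called in the gas phase: in the conductor-like model of acetonitrile the order is kept in 306 of these, turned round in 5 and too close to call in 21; this pair is among those counted.

As for a further pair of this class, the gap in the conductor-like model of acetonitrile is usually found within 1.5 kcal/mol of the gap in the gas phase; against a gap's 0.7 kcal/mol, a barrier's own median move is 0.9 kcal/mol: more, but not twice as much; these numbers leave aside how near the continuum model comes to the truth.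

With 0.1 kcal/mol, the move of this pair's gap lies within the 1.5 kcal/mol that eight of ten keep; the pair's order holds: the fluoro member has the lower barrier in the gas phase and in the conductor-like model of acetonitrile.

How often such an estimate holds was counted on some computed cases of the class; for further cases it may hold less often.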